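Let us begin with what is on the board: `C[C@H:7]1[CH:6]=[C:5](c2ccncc2)[CH2:4][S:3]1(=O)=O`. The ring has five atoms: S3, C4, C5, C6 and C7. S3 carries two oxygens and sits between two carbons. On one side stands C7, which bears a methyl group and one hydrogen. On the other side stands C4, a methylene with two hydrogens. C5 bears the pyridyl group and shares the ring's double bond with C6, which carries one hydrogen. The methyl group therefore sits on a carbon bonded to sulfur, and the pyridyl group sits one atom away from the other carbon bonded to sulfur.

Now we write the changes that both paths share. C7-S3 breaks and C4-S3 breaks, and sulfur dioxide leaves. C7-C6 rises to a double bond, C5-C4 rises to a double bond, and C6-C5 drops to a single bond. We draw the whole change for one path as `C[C@H:7]1[CH:6]=[C:5](c2ccncc2)[CH2:4][S:3]1(=O)=O>>C/[CH:7]=[CH:6]\[C:5](c1ccncc1)=[CH2:4].O=[S:3]=O`. The bonds give us no fork, then; the two paths go by the names of their alkenes. The Z-alkene path ends in `C=C(/C=C\C)c1ccncc1`, and the E-alkene path ends in `C=C(/C=C/C)c1ccncc1`.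

What would one guess from these drawings alone? The forecaster mistakenly reasoned that both ring ends would rotate in the same sense during the loss of sulfur dioxide, though the thermal loss is disrotatory, with the ends turning in opposite senses. The turn of the methyl group on C7 should then fix the geometry of the new double bond. On the E-alkene path the methyl group would turn outward and away from the forming diene. On the Z-alkene path it would have to turn inward and toward the inner hydrogen on C4. The forecaster argued that this inward motion would cost energy. The pyridyl group should serve both paths alike. The forecaster expected that the E-alkene path would have the lower barrier. The forecaster guessed a size for the gap between the two barriers as well.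

Barriers are counted from the reactant at its lowest located minimum; unless something else is named they are given in electronic energy, in the gas phase, at ωB97M-V/def2-TZVP//B3LYP-D3(BJ)/def2-SVP. The blind forecast that the E-alkene path would have the lower barrier holds: the barrier in electronic energy above the reactant at its lowest located minimum at ωB97M-V/def2-TZVP//B3LYP-D3(BJ)/def2-SVP in the gas phase on the Z-alkene path, 38.0 kcal/mol, is higher than that on the E-alkene path, 32.5 kcal/mol. As for the size, the blind forecast of 3.0 kcal/mol for the gap by which the E-alkene path would lie below the other, both barriers taken in electronic energy above the reactant at its lowest located minimum at ωB97M-V/def2-TZVP//B3LYP-D3(BJ)/def2-SVP in the gas phase, came out 2.5 kcal/mol too small.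

We can now write the outcome of the calculation across the board: the E-alkene path is favoured over the Z-alkene path, of the paths computed. Side by side, the barrier in electronic energy above the reactant at its lowest located minimum at ωB97M-V/def2-TZVP//B3LYP-D3(BJ)/def2-SVP in the gas phase of the Z-alkene path lies 5.5 kcal/mol above that of the E-alkene path.

Next we go to the two saddle points and ask how far each bond has come. The charges are IAO charges and the bond orders are of Wiberg's kind, in the IAO basis, at B3LYP-D3(BJ)/def2-SVP. Where do the saddle points stand along the two paths? The transition state is central in both paths. How do the two carbon-sulfur bonds compare on the Z-alkene path? At the Z-alkene transition state, C4-S3 is less advanced than C7-S3. We now set the two paths beside each other on one bond: the share of its change in bond order that C7-S3 has made at the Z-alkene transition state, 68%, is larger than that at the E-alkene transition state, 62%. Over at the sulfur atom, the charge on S3 at the E-alkene transition state, 1.52 e, is more positive than that at the Z-alkene transition state, 1.49 e. For the other carbon-sulfur bond and the two carbons, the two paths are about the same in the share of its change in bond order that C4-S3 has made, the charge on C7 and the charge on C4, all at the transition state.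

Now we turn to the two ends of the reaction: the reaction energy in electronic energy between the separate, relaxed molecules of the two sides at ωB97M-V/def2-TZVP//B3LYP-D3(BJ)/def2-SVP in the gas phase on the Z-alkene path, 20.1 kcal/mol, is higher than that on the E-alkene path, 17.7 kcal/mol. One more pair of barriers goes on the board: the barrier in electronic energy above the reactant at its lowest located minimum at B3LYP-D3(BJ)/def2-SVP in the gas phase on the Z-alkene path, 23.7 kcal/mol, is higher than that on the E-alkene path, 19.9 kcal/mol.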